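What stays the same on both sides answers part of your question about what moves here: the pyrazole ring with its methyl and dichlorophenyl groups, the fused carbon ring with its dimethyl carbon, and on the metal the ring ligand and the chelate through oxygen and nitrogen. Here is the step: `Cc1nn(-c2ccc(Cl)cc2Cl)c2c1[C:4](=[O:2])CC(C)(C)C2.[RuH:1]<-1<-2<-3<-4<-5<-6(<-[cH]7[cH]5[cH]1[cH]4[cH]2[cH]73)[O]CC[NH:5]6C>>Cc1nn(-c2ccc(Cl)cc2Cl)c2c1[C@H:4]([OH:2])CC(C)(C)C2.[Ru:1]<-1<-2<-3<-4<-56([O]CC[N:5]6C)<-[cH]6[cH]5[cH]1[cH]4[cH]3[cH]26`. The drawing shows a transfer of two hydrogens, one from ruthenium and one from nitrogen, to a carbonyl group. Look first at the metal. At the start Ru1 carries benzene and an amino alkoxide. Energies and geometries were obtained with a neural network potential, OrbMol v2. On the left, Ru1 also holds H1 as a hydride, and an ethylene bridge joins the alkoxide oxygen to N5, which carries a methyl group and H5. C4 is the ketone carbon, attached to the pyrazole ring, with O2 on it. On the right stand an alcohol and an amido complex of ruthenium. In the drawing C4-H1 and O2-H5 form, and Ru1-H1 and N5-H5 break.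

The drawing leaves some questions open. Do the partners stay together or drift apart? The two molecules form a single complex at the start and at the end. How does the ketone lie against the metal? In the arrangement computed, the aromatic ring on C4 faces the ring ligand of Ru1. Does the path stop at an intermediate? The path runs through to the alcohol, and it is less sure that no ion pair, with the hydride alone moved, lies on the way behind a saddle point of its own. How far along is each hydrogen at the transition state? The hydride still bridges metal and carbon at the saddle point, nearer to carbon, while the proton is on the move.

Now the shape. No bond lengths are given for the start and the end, as too few were checked. At the top of the barrier C4-H1 reads 1.22 Å, and Ru1-H1 is 1.96 Å at the top of the barrier. O2-H5 is 1.35 Å at the top of the barrier, while at the top of the barrier N5-H5 reads 1.16 Å. At the top of the barrier the angle Ru1-H1-C4 comes to 151°, and the angle N5-H5-O2 is 171° at the top of the barrier. O2-C4 is 1.33 Å at the top of the barrier, and Ru1-N5 stands at 2.11 Å at the top of the barrier.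

Then the energies. OrbMol v2 imitates ωB97M-V/def2-TZVPD; a small network taught at that level on similar steps corrected the electronic energies. Zero-point energy is missing from the electronic energies, and a hydrogen moves in this step. Counting starts at the starting minimum, in gas-phase electronic energy. The step must climb a 19.4 kcal/mol barrier. The barrier is counted from one conformer and arrangement of the partners, and a lower one may exist. The end lies 8.5 kcal/mol above the start. The alcohol and the amido complex face a return barrier of 10.9 kcal/mol. The remaining steps of the cycle were not computed.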